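What sits on the reacting atoms? The structures can answer that before anything is computed: `CC(C)(c1cc(F)cc(F)c1)[CH:3]=[O+:8][BH3-:1]>>CC(C)(c1cc(F)cc(F)c1)[CH2:3][O:8][BH2:1]`. C3 carries one hydrogen and a carbon that bears two methyl groups and a phenyl ring with two fluorine atoms. O8 stands between C3 and B1, joined to C3 by a double bond as drawn and carrying the formal plus charge. B1 carries the formal minus charge and three hydrogens, H1 among them. On the right side the former H1 is bonded to C3, and neither O8 nor B1 has a formal charge. So H1-C3 forms, B1-H1 breaks and C3-O8 drops to a single bond. As drawn, from left to right, this step is a hydride shift from boron to carbon in the Lewis adduct of a borane and a carbonyl compound.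

A drawing holds no energy. How high is the saddle point between these two structures, and how far does that number differ from one level of theory to another? Both questions stay open until there are numbers to bring. The saddle point and the minima on both sides were optimised at B3LYP-D3(BJ)/def2-SVP, and every other level here is a single point on those geometries. As the baseline, what follows is electronic energy at B3LYP-D3(BJ)/def2-SVP in the gas phase wherever nothing else is named, with each barrier counted from the reactant at its lowest located minimum.

What has to be known before any barrier is quoted is the size of each shift, so the levels come one at a time. Start with B3LYP/6-31G(d). Going from B3LYP-D3(BJ)/def2-SVP to B3LYP/6-31G(d)//B3LYP-D3(BJ)/def2-SVP, in electronic energy in the gas phase, moves the barrier, counted from the reactant at its lowest located minimum, by 0.5 kcal/mol, which counts as about the same. Then come two levels that share one functional and differ in basis set, and each needs its own answer. Going from B3LYP-D3(BJ)/def2-SVP to M06-2X/6-311+G(d,p)//B3LYP-D3(BJ)/def2-SVP, in electronic energy in the gas phase, lowers the barrier, counted from the reactant at its lowest located minimum, by 2.1 kcal/mol. For the second of the pair, going from B3LYP-D3(BJ)/def2-SVP to M06-2X/def2-TZVP//B3LYP-D3(BJ)/def2-SVP, in electronic energy in the gas phase, lowers the barrier, counted from the reactant at its lowest located minimum, by 1.7 kcal/mol. What of PBE0-D3(BJ)/def2-SVP? Going from B3LYP-D3(BJ)/def2-SVP to PBE0-D3(BJ)/def2-SVP//B3LYP-D3(BJ)/def2-SVP, in electronic energy in the gas phase, moves the barrier, counted from the reactant at its lowest located minimum, by 0.7 kcal/mol, which counts as about the same. One level remains to be checked. Going from B3LYP-D3(BJ)/def2-SVP to ωB97X-D/def2-TZVP//B3LYP-D3(BJ)/def2-SVP, in electronic energy in the gas phase, lowers the barrier, counted from the reactant at its lowest located minimum, by 1.5 kcal/mol.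

Only now do the barriers themselves come in, level by level, in that same order. With the saddle point and the minima on both sides kept as optimised at B3LYP-D3(BJ)/def2-SVP, the barrier in electronic energy above the reactant at its lowest located minimum in the gas phase comes to 17.1 kcal/mol at B3LYP-D3(BJ)/def2-SVP, 17.6 kcal/mol at B3LYP/6-31G(d), 15.0 kcal/mol at M06-2X/6-311+G(d,p), 15.4 kcal/mol at M06-2X/def2-TZVP, 16.4 kcal/mol at PBE0-D3(BJ)/def2-SVP and 15.6 kcal/mol at ωB97X-D/def2-TZVP.

And the two ends of the step, taken on their own? The sceptic asks the same of them, level by level. The geometry's own level brings a -38.3 kcal/mol reaction energy in electronic energy between the separate, relaxed molecules of the two sides at B3LYP-D3(BJ)/def2-SVP in the gas phase. The next level in the order brings a -35.9 kcal/mol reaction energy in electronic energy between the separate, relaxed molecules of the two sides at B3LYP/6-31G(d)//B3LYP-D3(BJ)/def2-SVP in the gas phase. The pair that shares one functional brings a -42.6 kcal/mol reaction energy in electronic energy between the separate, relaxed molecules of the two sides at M06-2X/6-311+G(d,p)//B3LYP-D3(BJ)/def2-SVP in the gas phase and a -41.8 kcal/mol reaction energy in electronic energy between the separate, relaxed molecules of the two sides at M06-2X/def2-TZVP//B3LYP-D3(BJ)/def2-SVP in the gas phase. The remaining two levels bring a -38.8 kcal/mol reaction energy in electronic energy between the separate, relaxed molecules of the two sides at PBE0-D3(BJ)/def2-SVP//B3LYP-D3(BJ)/def2-SVP in the gas phase and a -39.2 kcal/mol reaction energy in electronic energy between the separate, relaxed molecules of the two sides at ωB97X-D/def2-TZVP//B3LYP-D3(BJ)/def2-SVP in the gas phase.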